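Which bonds have to be made and which broken in this reaction? Read them off the drawing: `O=C(C(F)(F)F)[C:6]#[N+:2][S-:4].C[CH:9]=[O:5]>>C[C@H:9]1[S:4][N:2]=[C:6](C(=O)C(F)(F)F)[O:5]1`. The step drawn here, read from left to right, is a 1,3-dipolar cycloaddition of a nitrile sulfide to a carbonyl group. Two bonds form, C6-O5 and S4-C9. Does anything break outright? Nothing does: two multiple bonds each give up one bond instead. C6-N2, a triple bond in the nitrile sulfide, becomes a double bond, and O5-C9, the double bond of the aldehyde, drops to a single bond. Now, what are the two molecules? The nitrile sulfide is a chain of three atoms, C6, N2 and S4, with a formal positive charge on N2 and a formal negative charge on S4. What sits at its carbon end? C6 bears a ketone carbonyl group, and that carbonyl carbon carries a trifluoromethyl group. The partner is acetaldehyde, whose carbon C9 bears a methyl group and a hydrogen. What is new in the product? You have a five-membered ring, closed by the two new bonds, and both formal charges are gone. C6 now bears O5, and C9, a stereocentre as drawn, now bears S4 and O5 beside its methyl group and hydrogen. One level throughout, B3LYP-D3(BJ)/def2-SVP, geometries and harmonic frequencies included; 298.15 K, ideal gases at 1 atm each; in this class two molecules meet at the saddle point; each barrier is taken from the separated molecules. Three terms lead from the electronic barrier to the free energy of activation: zero-point energy, thermal enthalpy, and minus the temperature times the entropy, each as a change. For this step the calculation gives 2.9 kcal/mol in electronic energy and 17.8 kcal/mol in free energy: its correction is +14.9 kcal/mol. Two molecules become one unit at the saddle point, so free motion turns into vibration: the entropy term alone comes to +14.2 kcal/mol. Over 49 counted steps of the class: a median correction of +13.8 kcal/mol, +12.3 kcal/mol to +15.1 kcal/mol for four in five; this step's correction lies inside that range. The rule to carry over: electronic barrier plus 13.8 kcal/mol gives the barrier in free energy, within 1.5 kcal/mol for at least four in five counted steps. Here: 16.7 kcal/mol by the sum, 17.8 kcal/mol by the calculation: 1.1 kcal/mol apart, inside the margin.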